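I start from the drawing: `c1csc(/[CH:9]=[CH:5]/[CH:1]=[CH2:3])c1.FC[CH:7]=[O:2]>>FC[C@@H:7]1[CH2:3][CH:1]=[CH:5][C@@H:9](c2cccs2)[O:2]1`. C9 carries the thiophene ring. Its neighbour C5 bears only a hydrogen beyond the chain, and so does C1. C3 is a bare methylene end. On the other molecule, C7 is the aldehyde carbon, double-bonded to O2, and it carries the fluoromethyl group. So the two ends of the diene chain differ: one end bears the ring, the other bears nothing.

The step drawn here, read from left to right, is a hetero-Diels-Alder reaction of a diene with a heterodienophile.

Two bonds form: C3-C7 and C9-O2. C1-C5 rises to a double bond. C3-C1 drops to a single bond, and so does C5-C9. C7-O2 drops to a single bond. That closes a six-membered ring holding O2, C7, C3, C1, C5 and C9. The transition state here is exo, and its reacting atoms form a ring of six.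

Now my questions. How high does that transition state stand above the two molecules? What happens to that number when I change the kind of energy? Where does the step end up?

I fix my reference now: the setting, unless another is named: electronic energy, ωB97M-V/def2-TZVP//B3LYP-D3(BJ)/def2-SVP, the gas phase, with a barrier measured from the separated molecules. The calculation gives a barrier of 21.4 kcal/mol at ωB97M-V/def2-TZVP//B3LYP-D3(BJ)/def2-SVP in the gas phase, in electronic energy, above the separated molecules. That is my starting point.

I walk through the other kinds of energy, one at a time. Zero-point energy is the first stop. Here the same saddle point stands at a barrier of 23.9 kcal/mol at ωB97M-V/def2-TZVP//B3LYP-D3(BJ)/def2-SVP in the gas phase, in electronic energy with zero-point energy, above the separated molecules. Thermal terms are the next stop. Enthalpy places it at a barrier of 22.8 kcal/mol at ωB97M-V/def2-TZVP//B3LYP-D3(BJ)/def2-SVP in the gas phase, in enthalpy, above the separated molecules. I commit to that and move on.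

Free energy comes next, with every vibration treated as harmonic. The saddle point now carries a barrier of 37.0 kcal/mol at ωB97M-V/def2-TZVP//B3LYP-D3(BJ)/def2-SVP in the gas phase, in free energy (harmonic, 1 atm), above the separated molecules.

Then I change how the soft vibrations are handled. The treatment after Grimme places the entropy of each vibration between that of a harmonic oscillator and that of a free rotor, the softer vibration lying nearer the rotor, while zero-point energy and enthalpy stay harmonic. With that treatment the same saddle point stands at a barrier of 37.7 kcal/mol at ωB97M-V/def2-TZVP//B3LYP-D3(BJ)/def2-SVP in the gas phase, in free energy (low modes after Grimme, 1 atm), above the separated molecules.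

I change the standard state at the end, for both treatments of the vibrations. One gives a barrier of 35.1 kcal/mol at ωB97M-V/def2-TZVP//B3LYP-D3(BJ)/def2-SVP in the gas phase, in free energy (harmonic, 1 M), above the separated molecules. The other gives a barrier of 35.8 kcal/mol at ωB97M-V/def2-TZVP//B3LYP-D3(BJ)/def2-SVP in the gas phase, in free energy (low modes after Grimme, 1 M), above the separated molecules.

That leaves the far end of the path, the ring itself. The step comes out with a -21.4 kcal/mol reaction energy at B3LYP-D3(BJ)/def2-SVP in the gas phase, in electronic energy, between the minima at the two ends of the path. It also comes out with a -25.4 kcal/mol reaction energy at ωB97M-V/def2-TZVP//B3LYP-D3(BJ)/def2-SVP in the gas phase, in electronic energy, between the minima at the two ends of the path.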